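A: Start with the ring as drawn, `N[c:5]1o[cH:8][cH:4][cH:7]1`. It has five members, one of them oxygen. C5 and C8 are the two carbons joined to that oxygen. C5 carries the amino group, C8 carries a hydrogen. C7 sits next to C5, C4 sits next to C8, and C7 and C4 are joined to each other.

B: And the product?

A: `N[C@@:5]12O[C@@H:8]1[CH:4]=[CH:7]2`. The new bond is C5-C8, which forms across the ring between the two carbons that flank the oxygen. That gives two fused rings in the drawing: a ring of three members made of the oxygen and its two carbons, and a ring of four carbons.

B: Then the drawn double bonds have to move as well.

A: Yes. C5-C7 drops to a single bond. C8-C4 drops to a single bond. C7-C4 rises to a double bond. The amino group stays on C5 throughout, and both bonds from carbon to oxygen are kept.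

B: So one bond forms, none breaks, and three change their order. What do we want to know?

A: Where on the path does the transition state lie? How long is the new bond there or nearby, and how much bond is in it? How high is the barrier? Does the path have one stage or several?

B: We need conventions for all that.

A: For the energies, the level is B3LYP-D3(BJ)/def2-SVP in the gas phase and the energies are given in electronic energy, unless something else is named; a barrier is counted from the minimum at the reactant end of the path. For the bonding, the bond orders are of Wiberg's kind, in the IAO basis.

B: Take the stage question now.

A: In the calculation, the path has a single stage. The reacting atoms C5 and C8 form a ring of three atoms with the bridging oxygen at the transition state.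

B: Then walk along it from the reactant end. Look at the distance between the two carbons beside the oxygen.

A: 7% into the stretch of the path in which the bonds change, the electronic energy at B3LYP-D3(BJ)/def2-SVP in the gas phase stands at 88.5 kcal/mol above the minimum at the reactant end of the path; C5-C8 is 1.93 Å long (bond order 0.19).

B: Where is the top from here?

A: Computed, the transition state comes at 31% of the stretch of the path in which the bonds change. Also, judged by how far the bond changes have come, the transition state is early.

B: And the height there?

A: The saddle point stands for a 91.3 kcal/mol barrier in electronic energy above the minimum at the reactant end of the path at B3LYP-D3(BJ)/def2-SVP in the gas phase. On the same geometries, the second level yields an 88.7 kcal/mol barrier in electronic energy above the minimum at the reactant end of the path at ωB97M-V/def2-TZVP//B3LYP-D3(BJ)/def2-SVP in the gas phase.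

B: How does the new bond stand relative to that top?

A: By the bond orders, C5-C8 is half changed at 41% of the stretch of the path in which the bonds change.

B: Now go on toward the product end. Same things to watch: the length of the new bond, its order, and the energy that remains.

A: 78% into the stretch of the path in which the bonds change, the electronic energy at B3LYP-D3(BJ)/def2-SVP in the gas phase stands at 81.9 kcal/mol above the minimum at the reactant end of the path; C5-C8 is 1.60 Å long (bond order 0.78).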